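`C=[C:8](C)[NH2:5].C[C:7](O)=[C:1](C)C`

Four atoms, C1, C7, C8 and N5, make up the ring in which the bonds of this step change. The reaction as drawn is `C=[C:8](C)[NH2:5].C[C:7](O)=[C:1](C)C>>C=[C:8](C)[C:7](C)(O)[C:1](C)(C)[NH2:5]`. In the first partner N5 is an amino group on C8, and C8 also carries a methyl group and a double bond to a methylene end. In the second partner C7 carries a methyl group and a hydroxyl group, and its double bond runs to C1, which carries two methyl groups.

Now compare the two sides of the arrow. On the right N5 sits on C1, C8 sits on C7, and the methylene end keeps its double bond to C8. So C7-C8 forms, C1-N5 forms, C8-N5 breaks, and C7-C1 drops to a single bond. The amino group has moved from C8 to C1 with both of its hydrogens, the hydroxyl group stays on C7, and C7 and C1 each carry four groups on the right. No hydrogen changes place anywhere in the drawing.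

That leaves three things open. How high is the saddle point on the way across this ring? Where on the path does it lie? And do the bonds change together, or one after the other?

For the walk along the path, what follows is electronic energy at B3LYP-D3(BJ)/def2-SVP in the gas phase wherever nothing else is named, with each barrier counted from the complex of the two partners. Throughout, by bond order is meant the Wiberg bond order in the IAO basis, by charge the IAO charge.

On the climb the ring has three bonds to look at, C7-C8, C1-N5 and C8-N5: at 24% of the stretch of the path in which the bonds change the electronic energy at B3LYP-D3(BJ)/def2-SVP in the gas phase is 53.0 kcal/mol above the complex of the two partners, with C7-C8 at 2.07 Å (bond order 0.29), C1-N5 at 2.26 Å (0.10), C8-N5 at 1.47 Å (0.98).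

The next place to look is the top of the climb. Where does it lie? The transition state comes at 43% of the stretch of the path in which the bonds change, and judged by how far the bond changes have come, the transition state is central. The climb to that saddle point comes out as a barrier of 64.0 kcal/mol in electronic energy above the complex of the two partners at B3LYP-D3(BJ)/def2-SVP in the gas phase. A second calculation on the same geometry gives a barrier of 66.7 kcal/mol in electronic energy above the complex of the two partners at ωB97M-V/def2-TZVP//B3LYP-D3(BJ)/def2-SVP in the gas phase.

Which bonds of the ring have moved furthest at that top? At the transition state, C1-N5 is less advanced than C7-C8, and C1-N5 is further along than C8-N5 at the transition state.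

How do the three bonds compare over the whole stretch? C7-C8 reaches half of its change at 33% of the stretch of the path in which the bonds change, C1-N5 reaches half of its change at 47% of that stretch and C8-N5 reaches half of its change at 76% of that stretch. For the bond that breaks, along the path C8-N5 lags behind C7-C8, and along the path C8-N5 lags behind C1-N5. Is there a resting place on the way? The path runs in two stages through a single transition state, with no minimum between them.

The bond to watch now is C8-N5, the one that breaks. Beyond the saddle point, at 75% of the stretch of the path in which the bonds change the electronic energy at B3LYP-D3(BJ)/def2-SVP in the gas phase is 48.5 kcal/mol above the complex of the two partners, with C7-C8 at 1.61 Å (bond order 0.87), C1-N5 at 1.52 Å (0.91), C8-N5 at 1.69 Å (0.62). At 75% of that stretch the path is not yet at its end: the energy there lies 49.9 kcal/mol above the minimum at the product end of the path. Over the whole step the calculation gives a -1.4 kcal/mol reaction energy in electronic energy between the minima at the two ends of the path at B3LYP-D3(BJ)/def2-SVP in the gas phase.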